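Which groups sit on the atoms that react? In `CO[B:1](OC)[CH2:6]/[CH:8]=[CH:9]/C` the boron atom B1 carries two methoxy groups and the methylene carbon C6. C6 is bonded to C8, C8 is joined to C9 by a double bond, and C9 carries a methyl group and one hydrogen. The boron atom thus stands at one end of a three-carbon chain and the methyl group at the other.

What does the second molecule bring? `FC[CH:3]=[O:5]` is fluoroacetaldehyde. Its carbon C3 carries one hydrogen and a fluoromethyl group and is joined to the oxygen O5 by a double bond.

What do these two molecules give? The step as drawn leads to `CO[B:1](OC)[O:5][C@H:3](CF)[C@H:9](C)[CH:8]=[CH2:6]`.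

The step drawn here, read from left to right, is an allylboration of an aldehyde.

Which bonds form and which break? Two bonds form: C9-C3 joins the methyl-bearing alkene carbon to the aldehyde carbon, and B1-O5 joins boron to the aldehyde oxygen. One bond breaks: C6-B1, the link between boron and its methylene carbon.

Which bonds change their order? C8-C6 rises to a double bond, C9-C8 drops to a single bond, and O5-C3 drops to a single bond.

What is new in the product? B1 now bears O5 beside its two methoxy groups. C3 bears O5, one hydrogen, the fluoromethyl group and C9, while C9 bears one hydrogen, the methyl group, C3 and C8. C6 is the methylene end of a terminal alkene. C3 and C9 are drawn as stereocentres.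

What shape do the reacting atoms take at the saddle point? In the calculation, B1, O5, C3, C9, C8 and C6 form a ring of six atoms there, and that ring is a boat.

Both barriers are electronic energies in the gas phase, counted from the separated molecules, on geometries from B3LYP-D3(BJ)/def2-SVP. This step's barrier is 3.6 kcal/mol at B3LYP-D3(BJ)/def2-SVP and 11.2 kcal/mol at B3LYP-D3(BJ)/def2-TZVP: it moves by +7.6 kcal/mol. The class's own record, 56 steps computed alike: a median move of +6.8 kcal/mol, eight of ten from +5.6 kcal/mol to +8.1 kcal/mol: this step lies inside that span. A next step of this class computed alike: its barrier at B3LYP-D3(BJ)/def2-SVP plus the class's median, give or take 1.3 kcal/mol, is what to expect at B3LYP-D3(BJ)/def2-TZVP: it held in eight of ten or more of these steps. Held against this step: the sum, 10.4 kcal/mol, lies 0.8 kcal/mol from the barrier at B3LYP-D3(BJ)/def2-TZVP, 11.2 kcal/mol: inside the allowance.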